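Question: which bonds change when `O=[C:3]1[O:5][CH2:8][CH2:1][NH:4]1` gives `[H]/[N:4]=[CH:1]/[CH3:8]` and `O=[C:3]=[O:5]`, what does the transition state look like, and how high is the barrier?

The reactant is a ring of five atoms. The carbonyl carbon C3 sits between the ring oxygen O5 and the ring nitrogen N4, which bears one hydrogen. Two methylene carbons complete the ring: C8 is bonded to O5, and C1 is bonded to N4 and carries H1. To reach the products, C8-O5 breaks, C3-N4 breaks, C1-H1 breaks and C8-H1 forms. N4-C1 rises to a double bond, and C3-O5 rises to a double bond. With H1 counted in, the reacting atoms form a ring of six atoms.

The forecaster reasoned that C8 would be left short of electrons once O5 departs, and that H1 would shift over from the neighbouring carbon to make up for it. It reasoned that two ring bonds and a hydrogen shift in a single step should be costly, and that no spectator group could spread a developing charge. It also expected the carbamate to give up its own stabilisation at the transition state, so a very high barrier was expected. For the geometry, the forecaster expected the hydrogen shift to be about in the middle, with C1-H1 stretched accordingly. The forecaster thought that C3-N4 should be greatly stretched, because it judged that carbon dioxide could only emerge with this bond largely gone. The forecaster concluded that C3-N4 would have given up a greater share of its bonding than C1-H1.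

Bond orders (Wiberg, IAO basis) and IAO charges are ours, at B3LYP-D3(BJ)/def2-SVP on the geometries of the data set of Grambow, Pattanaik and Green, as is any energy named at that level. The saddle point and the energies at ωB97X-D3/def2-TZVP are that set's own: electronic energies in the gas phase, each side as the set optimised it, the molecules of a side together as one complex. The set checked that the motion of the imaginary mode fits the bonds that change, and it reports no path followed down from the saddle point.

The saddle point shows C8-H1 at 1.44 Å and C1-H1 at 1.28 Å and C3-N4 at 1.54 Å and C8-O5 at 2.18 Å at the transition state. On the hydrogen's old bond: the forecast of 1.26 Å for C1-H1 was 0.02 Å too short, which counts as a hit. On the carbon-nitrogen bond: the forecast of 2.00 Å for C3-N4 was 0.46 Å too long. How far has each bond come? On the two ring bonds: C8-O5 stands at 71% of its change in bond order, and C3-N4 stands at 30% of its change in bond order. On the hydrogen shift: C1-H1 stands at 46% of its change in bond order, and C8-H1 stands at 36% of its change in bond order. Among the ring bonds, at the transition state, C8-O5 is further along than C3-N4. On C3-N4 against C1-H1: the blind forecast that C3-N4 would be further along than C1-H1 at the transition state has the numbers leaning against it: they put C1-H1 ahead, though not by enough on every measure for a firm call. Where does charge collect as O5 departs? The calculation gives a charge of -0.35 e on O5 in the reactant and a charge of -0.52 e on O5 at the transition state. On the whole, this is a central transition state.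

Now the energies. The calculation gives a barrier of 75.6 kcal/mol above the reactant. On this height: the blind forecast of 78.0 kcal/mol for the barrier was 2.4 kcal/mol too high. The two sides compare with a reaction energy of 0.3 kcal/mol. For the back reaction the calculation gives a 75.3 kcal/mol reverse barrier above the products' complex.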